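`CO[c:1]1[cH:9][cH:7]c(=O)o[cH:2]1.C[C:5]#[C:4]Br`

The drawing demands two new bonds, C7-C4 and C2-C5, and it marks no bond as breaking: `CO[c:1]1[cH:9][cH:7]c(=O)o[cH:2]1.C[C:5]#[C:4]Br>>CO[C:1]1=[CH:9][C@H:7]2C(=O)O[C@@H:2]1[C:5](C)=[C:4]2Br`. The step drawn here, read from left to right, is a Diels-Alder reaction of a 2-pyrone with an alkyne. Take the atoms one at a time and trust only what the structures show. The pyrone `CO[c:1]1[cH:9][cH:7]c(=O)o[cH:2]1` is a ring that holds one oxygen, and one of its carbons carries a carbonyl oxygen. The methoxy group stands on C1. C2 is bonded to C1 and to the ring oxygen. C7 is bonded to C9 and to the carbonyl carbon. The alkyne `C[C:5]#[C:4]Br` holds bromine on C4 and a methyl group on C5. The new bond from C7 goes to the carbon with the bromine, and the new bond from C2 goes to the carbon with the methyl group.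

The product `CO[C:1]1=[CH:9][C@H:7]2C(=O)O[C@@H:2]1[C:5](C)=[C:4]2Br` redraws the rest: C9-C1 rises to a double bond, C7-C9 and C1-C2 each drop to a single bond, and C4-C5, a triple bond in the alkyne, is drawn double. The bromine stays on C4, the methyl group on C5 and the methoxy group on C1, and the carbonyl group and the ring oxygen still link C7 and C2. Count the neighbours: C2 has three in the pyrone and four in the product, and the same goes for C7. C4 and C5 each go from two neighbours to three.

Heights and distances come from the calculation alone. Here barriers are counted from the complex of the two partners; unless something else is named they are given in electronic energy, in the gas phase, at B3LYP-D3(BJ)/def2-SVP. Also, the bond orders are of Wiberg's kind, in the IAO basis.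

How far apart do C7 and C4, and C2 and C5, stand at a point on the climb? At 26% of the stretch of the path in which the bonds change the electronic energy at B3LYP-D3(BJ)/def2-SVP in the gas phase is 21.7 kcal/mol above the complex of the two partners, with C7-C4 at 2.50 Å (bond order 0.16), C2-C5 at 2.34 Å (0.20).

Where does the transition state lie? The transition state lies at 35% of the stretch of the path in which the bonds change.

How high does it stand? The calculation gives a barrier of 22.9 kcal/mol in electronic energy above the complex of the two partners at B3LYP-D3(BJ)/def2-SVP in the gas phase. Beside it stands a barrier of 25.4 kcal/mol in electronic energy above the complex of the two partners at ωB97M-V/def2-TZVP//B3LYP-D3(BJ)/def2-SVP in the gas phase.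

How far have the bonds come at that saddle point? Judged by how far the bond changes have come at the transition state, 29% on average (under 40% early, over 60% late), the transition state is early; the per cent of the stretch says where it lies on the way, which is another measure. Along the path the bonds change in one stage.

And C7-C4 and C2-C5 on the far side of the saddle point, where do they stand? At 96% of the stretch of the path in which the bonds change the electronic energy at B3LYP-D3(BJ)/def2-SVP in the gas phase is 23.9 kcal/mol below the complex of the two partners, with C7-C4 at 1.67 Å (bond order 0.90), C2-C5 at 1.58 Å (0.92). At 96% of that stretch the path is not yet at its end: the energy there lies 19.0 kcal/mol above the minimum at the product end of the path. The step has a reaction energy of -42.9 kcal/mol in electronic energy between the minima at the two ends of the path at B3LYP-D3(BJ)/def2-SVP in the gas phase.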